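`[CH:1]#[N+:6][CH2-:9].C[C:7]#[C:4]c1ccoc1>>C[C:7]1=[C:4](c2ccoc2)[CH:1]=[N:6][CH2:9]1`

`C[C:1]#[N+:6][CH2-:9].C[C:7]#[C:4]c1ccoc1>>C[C:1]1=[N:6][CH2:9][C:7](C)=[C:4]1c1ccoc1`

Each of the two reactions drawn here, read from left to right, is a 1,3-dipolar cycloaddition of a nitrile ylide to an alkyne.

In the hydrogen member and the methyl member alike, the alkyne is one and the same molecule: its triple bond C4-C7 carries a furan ring on C4 and a methyl group on C7. The reacting chain of the nitrile ylide is also common to both: C1, N6 and C9 in a row, with a formal positive charge on N6, a formal negative charge on the methylene end C9, and a triple bond in the ylide's carbon-nitrogen unit at C1. Two bonds form in each reaction, C1-C4 and C9-C7, and no bond breaks as drawn. C4-C7 drops to a double bond, and the triple bond of the ylide is drawn as a double bond in the products. The furan ring takes no part in the drawn bond changes. The one group that is changed stands on C1: a hydrogen atom in the hydrogen member, a methyl group in the methyl member. C1 is a reacting atom, one end of the new bond C1-C4. Each product holds a five-membered ring of four carbons and one nitrogen. Around that ring the atoms run C1, N6, C9, C7, C4.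

The geometries come from B3LYP-D3(BJ)/def2-SVP for both levels; all barriers here are electronic energies in the gas phase; two barriers that lie 1.0 kcal/mol or less apart count as too close to call; the two barriers have the same kind of zero: the separated molecules. At B3LYP-D3(BJ)/def2-SVP, the hydrogen member has a barrier of 10.2 kcal/mol and the methyl member one of 7.9 kcal/mol; between the two lies a gap of 2.3 kcal/mol, the methyl member being the lower. At B3LYP-D3(BJ)/def2-TZVP the calculation gives 11.6 kcal/mol for the hydrogen member and 9.5 kcal/mol for the methyl member: the two lie 2.1 kcal/mol apart, and the methyl member has the lower barrier. Going from B3LYP-D3(BJ)/def2-SVP to B3LYP-D3(BJ)/def2-TZVP, the barrier of the hydrogen member moves by +1.4 kcal/mol, that of the methyl member by +1.6 kcal/mol; with its sign, as the methyl member's barrier less the hydrogen member's, the gap reads -2.3 kcal/mol and then -2.1 kcal/mol: a move of 0.2 kcal/mol. Across 242 counted pairs of 245 reactions in this class, a barrier's move has a median size of 1.6 kcal/mol, a gap's move one of 0.2 kcal/mol, and eight of ten gaps move by no more than 0.6 kcal/mol; of the 167 pairs with a called gap at B3LYP-D3(BJ)/def2-SVP the order is the same at B3LYP-D3(BJ)/def2-TZVP for 149, the other way round for none and too close to call for 18; this pair is among those counted. With a further pair of the class in view, carry the gap over from B3LYP-D3(BJ)/def2-SVP to B3LYP-D3(BJ)/def2-TZVP unchanged and allow 0.6 kcal/mol, which covers eight cases of ten; a barrier by itself moves by 1.6 kcal/mol in the median, at least twice as far as a gap (0.2 kcal/mol); how true either level is lies outside these numbers. For this pair the gap's move is 0.2 kcal/mol: within the 0.6 kcal/mol that covers eight cases of ten; the order of the two holds, with the methyl member the lower at B3LYP-D3(BJ)/def2-SVP as at B3LYP-D3(BJ)/def2-TZVP.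

How often such an estimate holds was counted on some computed cases of the class; for further cases it may hold less often.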